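Notes for later. The forecaster could see the structures, the bonds that change, the level and the medium; it could see no number of the calculation. The step it had in front of it: `CO/[CH:1]=[CH:5]/[C:4](C)=[CH:6]\[CH3:9]>>CO[CH2:1]/[CH:5]=[C:4](/C)[CH:6]=[CH2:9]`.

The step drawn here, read from left to right, is a [1,5]-sigmatropic hydrogen shift.

Reading the left side first: C1 carries the methoxy group and is double-bonded to C5. C5 is joined to C4, which bears a methyl group, and C4 is double-bonded to C6. C6 is joined to C9, a methyl carbon, and H9 is one of the three hydrogens on C9. On the right side the former H9 sits on C1, now a saturated carbon between the oxygen and C5, and C9 has become a methylene end. H9-C9 breaks and H9-C1 forms. Along the chain, C5-C1 drops to a single bond, C6-C4 drops to a single bond, C4-C5 rises to a double bond and C9-C6 rises to a double bond.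

The forecaster pictured one cyclic shift of H9 from C9 to C1, with the double bonds sliding along the chain. It reasoned that the substituents should change little of this. The forecaster judged the methyl group on C4 to be a spectator. The forecaster reasoned that the oxygen on C1 should lose its conjugation with the chain in the product, and that the forming bond to C1 should be a little shorter than in a symmetric shift. The breaking bond to C9 should be a little longer by the same argument. The forecaster mistook C1 for an electron-rich carbon (the methoxy group enriches C5 and C6 instead), and so expected C1 to be a good acceptor for the migrating hydrogen, and that this would keep the barrier from being raised. It concluded that the two partial bonds to H9 should be roughly equal. The forecaster concluded that the transition state should be central.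

Now to the calculation, and energies come first. Here the level is PBE0-D3(BJ)/def2-SVP//B3LYP-D3(BJ)/def2-SVP in the gas phase, energies are told in electronic energy and a barrier is measured from the reactant at its lowest located minimum, save where something else is named. The climb out of the reactant comes to a barrier of 38.9 kcal/mol above the reactant at its lowest located minimum, in electronic energy at PBE0-D3(BJ)/def2-SVP//B3LYP-D3(BJ)/def2-SVP in the gas phase. The blind forecast of 34.0 kcal/mol for the barrier in electronic energy above the reactant at its lowest located minimum at PBE0-D3(BJ)/def2-SVP//B3LYP-D3(BJ)/def2-SVP in the gas phase came out 4.9 kcal/mol too low. The second energy worth keeping is a 9.6 kcal/mol reaction energy between the reactant and the product, each at its lowest located minimum, in electronic energy at PBE0-D3(BJ)/def2-SVP//B3LYP-D3(BJ)/def2-SVP in the gas phase.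

Next, the motion at the top of the climb. The transition state has a single imaginary frequency of 1523i cm-1, and the path runs in one stage. That mode is shared between the two bonds to H9: H9-C1 makes up 51% of the stretching of the two forming and breaking bonds in the imaginary mode, and H9-C9 makes up 49% of the stretching of the two forming and breaking bonds in the imaginary mode.

Then the lengths, starting on the side H9 leaves. The path opens with H9-C9 measuring 1.10 Å at the reactant end of the path. The optimised structure of the transition state has H9-C9 measuring 1.45 Å at the transition state. The forecast of 1.45 Å for H9-C9 came out exactly right, which counts as a hit. On the receiving side, the same structure has H9-C1 measuring 1.41 Å. The forecast of 1.42 Å for H9-C1 came out 0.01 Å too long, which counts as a hit. The path closes with H9-C1 measuring 1.11 Å at the product end of the path. Side by side, H9-C9 at the transition state, 1.45 Å, is longer than H9-C1, 1.41 Å.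

Bond orders are the next thing to write down. Charges are IAO charges and bond orders are Wiberg bond orders in the IAO basis, at B3LYP-D3(BJ)/def2-SVP. The two bonds to the hydrogen stand at an H9-C1 bond order of 0.47 at the transition state and an H9-C9 bond order of 0.44. The chain has a C9-C6 bond order of 1.41 and a C4-C5 bond order of 1.46. Its other two bonds have a C6-C4 bond order of 1.40 and a C5-C1 bond order of 1.29.

For the charges, the moving hydrogen goes from 0.13 e on H9 at the reactant end of the path to 0.12 e on H9 at the transition state. The carbon it leaves goes from -0.39 e on C9 at the reactant end of the path to -0.33 e on C9 at the transition state.

Last comes progress along the bond orders. H9-C1 has covered 51% of the way to its product bond order, and H9-C9 has covered 54% of the way to its product bond order. Between the two, on average the two forming and breaking bonds stand at 53% of their change in bond order. That leaves the look of the transition state as a whole. The blind forecast that the transition state would be central holds: the transition state is central.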